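The forecaster could see the structures, the bonds that change, the level and the medium. It could see no number of the calculation, neither an energy nor a length.

The step as drawn is `C[Si](C)(C)[C@@H:2]([CH:1]=[CH2:9])[CH2:7][C:8](F)=[CH2:4]>>C[Si](C)(C)/[CH:2]=[CH:1]/[CH2:9][CH2:4][C:8](F)=[CH2:7]`. As drawn, from left to right, this step is a Cope rearrangement.

What does the drawing say must change? In the reactant, C2 carries the trimethylsilyl group and is bonded to C1 and to C7. C1 is the inner carbon of a vinyl arm that ends in the methylene C9. C7 is a methylene joined to C8, and C8 carries the fluorine and a double bond to the methylene C4. Reading along the chain gives C9, C1, C2, C7, C8, C4. C2-C7 breaks and C9-C4 forms. C1-C2 rises to a double bond and C7-C8 rises to a double bond. C9-C1 drops to a single bond and C8-C4 drops to a single bond. The trimethylsilyl group stays on C2 and the fluorine stays on C8. The path at issue passes through a boat: at the saddle point, the six reacting atoms lie roughly as in the boat form of cyclohexane.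

How high should the barrier be? The forecaster reasoned from the boat. It expected the eclipsing of the central carbons C1 and C8 and their substituents to cost energy. It judged that the fluorine on C8 would have a small net effect on the barrier. From these considerations the forecaster guessed a figure.

What should the two bonds measure at the saddle point? The forecaster reasoned, mistakenly, that silicon would stabilize developing electron deficiency at C2 as that carbon flattened toward an alkene; this silicon effect acts at a β carbon, not at the carbon that bears the silicon. On the forecaster's premise, the effect should lengthen and weaken C2-C7. The breaking bond should then be somewhat longer than the forming bond C9-C4. On this reasoning the forecaster guessed a length for each.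

Where on the path should the saddle point lie? The forecaster judged the step close to thermoneutral. It concluded that the transition state should be central, balanced between reactant and product.

Now the calculation, and the height of the step. Unless something else is named, an energy here is a free energy (low modes after Grimme, 1 M) at PBE0-D3(BJ)/def2-TZVP on geometries from B3LYP-D3(BJ)/def2-SVP in the gas phase and a barrier is counted from the reactant at its lowest located minimum. Across the whole step the calculation has a -3.2 kcal/mol reaction energy at PBE0-D3(BJ)/def2-TZVP//B3LYP-D3(BJ)/def2-SVP in the gas phase, in free energy (low modes after Grimme, 1 M), between the reactant and the product, each at its lowest located minimum. For the climb it gives a barrier of 36.8 kcal/mol at PBE0-D3(BJ)/def2-TZVP//B3LYP-D3(BJ)/def2-SVP in the gas phase, in free energy (low modes after Grimme, 1 M), above the reactant at its lowest located minimum. The blind forecast of 38.0 kcal/mol for the barrier in free energy (low modes after Grimme, 1 M) above the reactant at its lowest located minimum at PBE0-D3(BJ)/def2-TZVP//B3LYP-D3(BJ)/def2-SVP in the gas phase proved 1.2 kcal/mol too high, which counts as a hit.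

Does the path break into parts? The path has a single stage.

What do the two bonds measure? The path ends with C9-C4 measuring 1.55 Å at the product end of the path, against C9-C4 measuring 2.23 Å at the transition state. The forecast of 2.15 Å for C9-C4 proved 0.08 Å too short, which counts as a hit. The path starts with C2-C7 measuring 1.55 Å at the reactant end of the path, against C2-C7 measuring 2.20 Å at the transition state. The forecast of 2.25 Å for C2-C7 proved 0.05 Å too long, which counts as a hit. Side by side, C9-C4 at the transition state, 2.23 Å, and C2-C7, 2.20 Å, are about the same.

That leaves the bonds as the electrons see them. The bond orders are of Wiberg's kind, in the IAO basis and the charges are IAO charges, at B3LYP-D3(BJ)/def2-SVP. How far has each bond come at the saddle point? The two bonds that form and break stand at a C9-C4 bond order of 0.38 at the transition state and a C2-C7 bond order of 0.41. Along the chain, the calculation has a C1-C2 bond order of 1.43 and a C7-C8 bond order of 1.41. Beside these stand a C9-C1 bond order of 1.50 and a C8-C4 bond order of 1.45. C9-C4 has covered 39% of the way to its product bond order, and C2-C7 has covered 58% of the way to its product bond order. The two forming and breaking bonds have made 48% of their change in bond order on average.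

What kind of saddle point is this, then? The blind forecast that the transition state would be central holds: the saddle point is central.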